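`[CoH:5]<-1(<-[C-:4]#[O+])(<-[C-]#[O+])(<-[C-:3]#[O+])<-[CH:1](=[CH2:6]1)CN(S(=O)(c1cc(ccc1)N)=O)c1nc2ccc(F)cc2s1`

Take the groups next to the metal first: cobalt Co5 holds the hydride H5, the terminal alkene C1-C6 and the labelled carbonyls C3 and C4, and the whole step reads like this.

`[CoH:5]<-1(<-[C-:4]#[O+])(<-[C-]#[O+])(<-[C-:3]#[O+])<-[CH:1](=[CH2:6]1)CN(S(=O)(c1cc(ccc1)N)=O)c1nc2ccc(F)cc2s1>>[Co:5](<-[C-:4]#[O+])(<-[C-]#[O+])(<-[C-:3]#[O+])[CH2:6][CH2:1]CN(c1sc2cc(F)ccc2n1)S(=O)(c1cc(ccc1)N)=O`

An arrow in the drawing marks a ligand atom that lends electrons to the metal, and neighbouring carbons with arrows are held side-on as one unit. The ligands of Co5 at the start include three carbon monoxide ligands. C1 carries the side arm, a methylene on the nitrogen of a sulfonamide that also holds a fluorobenzothiazole and an aminophenyl ring. What happens here is a hydride shift from cobalt to the inner carbon of a bound alkene. C1-H5 forms while Co5-H5 and Co5-C1 turn into an agostic contact. Though it is not drawn, at the end H5 and C1 are still held by Co5, an agostic contact. The alkene starts lined up with the bond from Co5 to H5. At the start C4 stands opposite H5 on Co5, and at the end it stands beside H5. The complex was computed as a singlet throughout. OrbMol v2 (a neural network potential) supplied both geometries and energies; OrbMol v2 approximates ωB97M-V/def2-TZVPD, and a small network trained at that level on like steps corrected geometries and energies alike. Forms with the ligands rearranged were not computed. This is a single step of the cycle, from a complex treated as already formed. No other reactive group of the molecule was tested.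

The forecaster saw the drawing, the kind of step, the method and a note on the starting form, and no number. The forecaster judged that the alkene already stood ready, so H5 had only to slide onto C1 while C6 tightened its hold on Co5. It reasoned that a mobile, polarised hydride, loosened further by C4, pointed to a very low barrier. It expected the new bond at C1 to keep leaning toward the metal, recovering much of the bonding lost at the open site. It judged the step moderately downhill, with a metal-hydrogen bond and a carbon-carbon pi bond traded for a metal-alkyl bond and a carbon-hydrogen bond, and with the unsaturation left at cobalt limiting the gain. It reasoned that the side arm sat away from the metal and added only a small steric cost at the substituted carbon. It expected any contact from the heteroaryl nitrogen or a sulfonyl oxygen to add a little stabilisation to the product. It also expected an early to middling saddle point, with Co5-H5 only modestly stretched and C1-H5 still well short of a full bond.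

Now for what the calculation found. Barriers count from the first minimum, as gas-phase electronic energy. The step takes a climb of 2.5 kcal/mol to the saddle point. The barrier rests on one initial conformer. The guess for the barrier, 3.5 kcal/mol, was 1.0 kcal/mol too high. Counted from the start, the final form is 6.0 kcal/mol lower, which leaves a barrier of 8.5 kcal/mol for the way back. On the end minus the start the forecaster named -7.0 kcal/mol, which is 1.0 kcal/mol too low. In one direction, forward or back, the barrier lies near the error of the method. Zero-point energy is missing from the electronic energies, and a hydrogen moves in this step.

Next come the lengths around the moving hydrogen. At the top C1-H5 is 1.63 Å, at the finish 1.17 Å. For C1-H5 at the saddle the guess stood at 1.70 Å, 0.07 Å too long. Co5-H5 is 1.48 Å at the outset, 1.50 Å at the top and 1.75 Å at the finish. For Co5-H5 at the saddle point the guess was 1.56 Å, 0.06 Å too long. Co5-C1 is 2.21 Å at the outset, 2.13 Å at the top and 2.23 Å at the finish. The remaining contacts complete the picture for your notes. Co5-C6 goes from 2.08 Å at the top to 1.97 Å at the finish, and C1-C6 goes from 1.36 Å at the outset to 1.40 Å at the top and to 1.50 Å at the finish. The angle Co5-H5-C1 is 86° at the top, and the angle C6-Co5-H5 is 89° at the top. Co5-C3 is 1.78 Å at the outset, 1.80 Å at the top and 1.79 Å at the finish. Which carbon ends on cobalt was set by the drawing and not found by the calculation.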